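Five atoms stand in the ring in which the bonds change, and the drawn reaction names every one of them: `Cl[C:5]#[N+:3][O-:9].COC[C:6]#[N:1]>>COC[c:6]1[o:9][n:3][c:5](Cl)[n:1]1`. Take nothing on trust and read the labels. In `Cl[C:5]#[N+:3][O-:9]`, C5 bears the chlorine and is triply bonded to N3, and N3 is joined to O9; the formal charges are plus on N3 and minus on O9. In `COC[C:6]#[N:1]`, C6 bears the methoxymethyl group and is triply bonded to N1. Around the ring the sequence runs C5, N3, O9, C6, N1. Now check the other side of the arrow, `COC[c:6]1[o:9][n:3][c:5](Cl)[n:1]1`. Two bonds form: C5-N1 and O9-C6. No bond breaks in the drawing. N3 stays joined to C5 and to O9, and N1 stays joined to C6. C5-N3 and N1-C6 are triple bonds on the left of the arrow and ring bonds on the right. The chlorine stays on C5 and the methoxymethyl group stays on C6.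

The step drawn here, read from left to right, is a 1,3-dipolar cycloaddition of a nitrile oxide to a nitrile. Along the path the bonds change in one stage.

A drawing carries neither energies nor bond orders, and a sceptic has to ask for both. From here on, energies are given in electronic energy at B3LYP-D3(BJ)/def2-SVP in the gas phase, unless something else is named, and a barrier is counted from the complex of the two partners. Likewise, by bond order is meant the Wiberg bond order in the IAO basis, by charge the IAO charge.

Take C5-N1 and O9-C6: how long are they, and what energy stands beside them? 26% into the stretch of the path in which the bonds change, the electronic energy at B3LYP-D3(BJ)/def2-SVP in the gas phase stands at 12.5 kcal/mol above the complex of the two partners; C5-N1 is 2.08 Å long (bond order 0.27), O9-C6 is 2.27 Å long (0.19).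

Where on the path lies the transition state that joins N1 to C5 and O9 to C6? The transition state comes at 27% of the stretch of the path in which the bonds change.

How far have the changes at C5-N1 and O9-C6 come there? Judged by how far the bond changes have come at the transition state, 20% on average (under 40% early, over 60% late), the transition state is early; the per cent of the stretch says where it lies on the way, which is another measure.

How high is the barrier to C5-N1 and O9-C6? The computed climb is a 12.5 kcal/mol barrier in electronic energy above the complex of the two partners at B3LYP-D3(BJ)/def2-SVP in the gas phase. Beside it the calculation puts a 14.7 kcal/mol barrier in electronic energy above the complex of the two partners at ωB97M-V/def2-TZVP//B3LYP-D3(BJ)/def2-SVP in the gas phase.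

And at the next point to check, how long are C5-N1 and O9-C6? 50% into the stretch of the path in which the bonds change, the electronic energy at B3LYP-D3(BJ)/def2-SVP in the gas phase stands at 5.2 kcal/mol above the complex of the two partners; C5-N1 is 1.78 Å long (bond order 0.64), O9-C6 is 2.04 Å long (0.42).

At 50% of that stretch the path is not yet at its end: the energy there lies 61.8 kcal/mol above the minimum at the product end of the path. The calculation gives a reaction energy in electronic energy between the minima at the two ends of the path at B3LYP-D3(BJ)/def2-SVP in the gas phase that comes to -56.6 kcal/mol.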